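`c1ccc[c:3]([CH:5]2[CH2:6][CH2:4][N:1]([CH2:2][CH2:7]2)Cc2cccc(c2)-c2nc(n3c(c2)nc(n3)-c2occc2)N)c1`

A phenyl ring and a benzyl arm sit beside the moving part. The phenyl ring is attached through C3 at C5, and the benzylic carbon links N1 to a benzene ring. That benzene ring carries, at its meta position, a fused aromatic ring system rich in nitrogen, which in turn bears an amino group and a furan ring. The whole molecule is drawn as `c1ccc[c:3]([CH:5]2[CH2:6][CH2:4][N:1]([CH2:2][CH2:7]2)Cc2cccc(c2)-c2nc(n3c(c2)nc(n3)-c2occc2)N)c1`. The moving atoms run along the chain C4-C6-C5-C7-C2-N1; the bond N1-C4 closes the chain into a ring, and C5-C3 ties it to the phenyl group. The motion is a piperidine ring passing out of its chair. Within the ring, only N1 and C5 carry substituents, while C2, C4, C6 and C7 are methylene carbons. The aromatic groups and the furan ring ride along as passengers outside the folding ring. The origin of the energies and geometries is the neural network potential OrbMol v2. The drawing leaves several questions open. Does the phenyl ring start axial or equatorial on C5? Which forms stand at the ends of the step? Does the saddle point keep the pucker of the chair, or does it already resemble the end form? How does the geometry at N1 respond? How far above the start do the saddle point and the final form lie? The chair is the one in which C3 on C5 is equatorial. From the chair the ring goes over to a twist-boat. At the saddle point the ring's puckering amplitude comes to 0.53 Å; it is 0.53 Å in the chair and 0.77 Å in the twist-boat. At the transition state the total of the bond angles around N1 comes to 347°; it is about 350° in the chair and about 340° in the twist-boat. The scale is gas-phase electronic energy, from the starting form. The path passes through a saddle point 11.1 kcal/mol above the start. The path was followed from one starting conformer. Counted from the start, the final form is 3.9 kcal/mol higher. The potential was trained to match ωB97M-V in def2-TZVPD. The profile also carries 7.2 kcal/mol for the reverse step. The opposite chair lies beyond this step and was left out.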